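In `C/[N:4]=[N+:3](\C)[N-:5]C(=O)C(F)(F)F.C1CC1[CH:8]=[CH2:6]>>C[N:4]1[N:3](C)[N:5](C(=O)C(F)(F)F)[CH2:6][C@H:8]1C1CC1` two bonds have to be made, N4-C8 and N5-C6, and two bonds lose order: N4-N3 drops to a single bond and C8-C6 drops to a single bond. No bond of the drawn skeleton breaks outright, and no atom leaves either molecule. The step drawn here, read from left to right, is a 1,3-dipolar cycloaddition of an azimine to an alkene. The azimine `C/[N:4]=[N+:3](\C)[N-:5]C(=O)C(F)(F)F` is an open chain of three nitrogen atoms. Its central atom, N3, carries a methyl group and the formal positive charge, and it is joined to N4 by a double bond. N4, one end of the chain, carries a second methyl group. N5, the other end, carries the formal negative charge and a trifluoroacetyl group, attached through its carbonyl carbon. The alkene `[CH2:6]=[CH:8]C1CC1` has two unlike ends. C6 is a methylene end with two hydrogens and no substituent. C8 carries one hydrogen and a cyclopropyl group, a three-membered carbon ring attached directly to the alkene carbon. In the product `C[N:4]1[C@H:8](C2CC2)[CH2:6][N:5](C(=O)C(F)(F)F)[N:3]1C` each end of the nitrogen chain has its own carbon: N4, with its methyl group, is bonded to C8, which bears the cyclopropyl group, and N5, with its trifluoroacetyl group, is bonded to C6, the methylene end. The product has a five-membered ring of three nitrogen atoms and two carbon atoms, running N4, N3, N5, C6, C8 and back to N4. All bonds of that ring are single as drawn, and the formal charges of the azimine are gone. C6 stays a methylene group, now within the ring. C8 is a ring carbon with one hydrogen and the cyclopropyl group, drawn as a stereocentre of one defined configuration. The three-membered ring and the trifluoroacetyl group stay intact as drawn, and the two methyl groups remain on N4 and N3. The saddle point of the step has the endo shape. A path was followed from that saddle point down to both ends. How far have N4-C8 and N5-C6 come at the saddle point, and where does that stand among steps of the same class? Energies are electronic, at B3LYP-D3(BJ)/def2-SVP in the gas phase, counted from the complex of the two partners; how far a bond has come means the share made of its change in Wiberg bond order between the path's two ends. 11.5 kcal/mol up to the saddle point, -29.7 kcal/mol from end to end of the path. At the saddle point N4-C8 measures 2.13 Å (bond order 0.40) and N5-C6 measures 2.07 Å (bond order 0.39). On the mean the two forming bonds have come 40% of their way at the saddle point; the 45 steps of its class computed alike show a median of 39%, eight of ten between 35% and 41%: this step lies at the upper edge of that span, within a point of its end. Cut in two at their median reaction energy, -26.9 kcal/mol, these steps part so: the more downhill half has its saddle points at a median of 38%, the other half at 40%: in this class the bonds have come less far at the saddle points of the more downhill steps; this step is of the more downhill half. Three classes, computed alike and ordered by their median reaction energies, each with that median and, behind it, the median of how far the bonds have come at its saddle points: a Diels-Alder reaction with an alkyne as the dienophile, 78 steps: -54.9 kcal/mol, 29%; this step's class, 45 steps: -26.9 kcal/mol, 39%; a 1,3-shift of a silyl group from nitrogen to oxygen, 46 steps: +9.2 kcal/mol, 51%. Eight of ten or more of the steps of this step's class keep within 4 points of its median; allow for as much on a next step of the class; less far the more downhill that next step is.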